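Start with the ring in `CS[c:7]1[n:8][n:3][c:6](SC)[n:2][n:5]1`: a methylthio group sits on C7 and another on C6, and each of these carbons has two ring nitrogens next to it, N8 and N5 on C7, N3 and N2 on C6. The other partner is `CCC[N+:1]#[C-:10]`, with a propyl group on N1, which carries a formal plus charge, and C10 at the end of the chain, bonded to N1 alone and carrying a formal minus charge. The product side is `CCC[N:1]=[C:10]1[C@:7]2(SC)[N:8]=[N:3][C@@:6]1(SC)[N:2]=[N:5]2`. Reading the two sides against each other, C10 now bridges the ring: C10-C7 forms and C10-C6 forms. C7 and C6 each keep their methylthio group. N5-N2 and N3-N8 rise to double bonds, while C7-N5, C7-N8, N2-C6 and C6-N3 drop to single bonds, and N1-C10 drops from a triple to a double bond. As drawn, from left to right, this step is a [4+1] cycloaddition of an isocyanide to a 1,2,4,5-tetrazine.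

For anyone weighing up this step, the questions are simple. How high is the barrier at each level, and what sign does the reaction energy take? The saddle point and the minima on both sides were optimised at B3LYP-D3(BJ)/def2-SVP, and every other level here is a single point on those geometries. Unless something else is named, barriers are counted from the separated molecules and given in electronic energy, in the gas phase, at B3LYP-D3(BJ)/def2-SVP. On that footing the calculation has a barrier of 15.6 kcal/mol at B3LYP-D3(BJ)/def2-SVP in the gas phase, in electronic energy, above the separated molecules. The two sides of the drawing are separated by a reaction energy of 1.5 kcal/mol at B3LYP-D3(BJ)/def2-SVP in the gas phase, in electronic energy, between the separate, relaxed molecules of the two sides.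

The next thing to try is the same functional with another basis set. Here we get a barrier of 19.6 kcal/mol at B3LYP-D3(BJ)/def2-TZVP//B3LYP-D3(BJ)/def2-SVP in the gas phase, in electronic energy, above the separated molecules, along with a reaction energy of 6.1 kcal/mol at B3LYP-D3(BJ)/def2-TZVP//B3LYP-D3(BJ)/def2-SVP in the gas phase, in electronic energy, between the separate, relaxed molecules of the two sides. Set against B3LYP-D3(BJ)/def2-SVP, B3LYP-D3(BJ)/def2-TZVP//B3LYP-D3(BJ)/def2-SVP raises the barrier, counted from the separated molecules, by 4.0 kcal/mol; both barriers are in electronic energy in the gas phase.

Now comes another functional, with the original basis set. This time the computed values are a barrier of 9.4 kcal/mol at PBE0-D3(BJ)/def2-SVP//B3LYP-D3(BJ)/def2-SVP in the gas phase, in electronic energy, above the separated molecules and a reaction energy of -7.6 kcal/mol at PBE0-D3(BJ)/def2-SVP//B3LYP-D3(BJ)/def2-SVP in the gas phase, in electronic energy, between the separate, relaxed molecules of the two sides. Set against B3LYP-D3(BJ)/def2-SVP, PBE0-D3(BJ)/def2-SVP//B3LYP-D3(BJ)/def2-SVP lowers the barrier, counted from the separated molecules, by 6.2 kcal/mol; both barriers are in electronic energy in the gas phase.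

What does this functional give with the other basis set? The answer is a barrier of 13.1 kcal/mol at PBE0-D3(BJ)/def2-TZVP//B3LYP-D3(BJ)/def2-SVP in the gas phase, in electronic energy, above the separated molecules, beside a reaction energy of -4.1 kcal/mol at PBE0-D3(BJ)/def2-TZVP//B3LYP-D3(BJ)/def2-SVP in the gas phase, in electronic energy, between the separate, relaxed molecules of the two sides. Set against B3LYP-D3(BJ)/def2-SVP, PBE0-D3(BJ)/def2-TZVP//B3LYP-D3(BJ)/def2-SVP lowers the barrier, counted from the separated molecules, by 2.5 kcal/mol; both barriers are in electronic energy in the gas phase.

Two levels remain, and both use that same basis set. One of them has a barrier of 20.9 kcal/mol at ωB97X-D/def2-TZVP//B3LYP-D3(BJ)/def2-SVP in the gas phase, in electronic energy, above the separated molecules, paired with a reaction energy of 2.2 kcal/mol at ωB97X-D/def2-TZVP//B3LYP-D3(BJ)/def2-SVP in the gas phase, in electronic energy, between the separate, relaxed molecules of the two sides. Set against B3LYP-D3(BJ)/def2-SVP, ωB97X-D/def2-TZVP//B3LYP-D3(BJ)/def2-SVP raises the barrier, counted from the separated molecules, by 5.3 kcal/mol; both barriers are in electronic energy in the gas phase. The remaining one has a barrier of 19.1 kcal/mol at ωB97M-V/def2-TZVP//B3LYP-D3(BJ)/def2-SVP in the gas phase, in electronic energy, above the separated molecules, paired with a reaction energy of -0.1 kcal/mol at ωB97M-V/def2-TZVP//B3LYP-D3(BJ)/def2-SVP in the gas phase, in electronic energy, between the separate, relaxed molecules of the two sides. Set against B3LYP-D3(BJ)/def2-SVP, ωB97M-V/def2-TZVP//B3LYP-D3(BJ)/def2-SVP raises the barrier, counted from the separated molecules, by 3.5 kcal/mol; both barriers are in electronic energy in the gas phase.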